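`[NH:4]=[NH:5].CC(C)[C:9](C)=[O:7]`

C9 is the carbonyl carbon, double-bonded to O7, and it carries a methyl group and an isopropyl group. O7 carries nothing else. In the other molecule N4 and N5 are joined by a double bond, with H4 on N4 and H5 on N5. The step as drawn is `[NH:4]=[NH:5].CC(C)[C:9](C)=[O:7]>>CC(C)[C@@H:9](C)[OH:7].[N:4]#[N:5]`. As drawn, from left to right, this step is a transfer of two hydrogens from cis-diimide to a carbonyl group. Two bonds form, H4-C9 and H5-O7, and two break, H4-N4 and N5-H5. N4-N5 rises to a triple bond in dinitrogen, and C9-O7 drops to a single bond. In the drawn product, C9 carries four different groups: methyl, isopropyl, the former H4 and O7.

The forecaster reasoned that a diimide with one hydrogen gone would be a radical-like fragment with no reason to pause, and it concluded that the whole event would run in one stage. The forecaster argued that O7 would be basic and N5-H5 moderately acidic, so it expected N5-H5 to change before H4-C9. The forecaster thought that the two alkyl groups on C9 would make that carbon less electrophilic, and it expected them to push the barrier up. Delivery of H4 onto C9 should behave like a hydride shift, and that shift should cost more than a transfer to a carbon-carbon double bond. The forecaster judged that bond breaking and bond forming would compensate each other around the ring, so it expected a central transition state.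

Now to the calculation. Unless something else is named, an energy here is an electronic energy at B3LYP-D3(BJ)/def2-SVP in the gas phase, and a barrier is counted from the complex of the two partners. Bond orders are Wiberg bond orders in the IAO basis and charges are IAO charges.

Look at the four bonds to H4 and H5: at 1% of the stretch of the path in which the bonds change the electronic energy at B3LYP-D3(BJ)/def2-SVP in the gas phase is 2.2 kcal/mol above the complex of the two partners, with H4-C9 at 2.03 Å (bond order 0.05), H5-O7 at 1.77 Å (0.08), H4-N4 at 1.06 Å (0.86), N5-H5 at 1.06 Å (0.82).

Where does the transition state lie? The transition state comes at 39% of the stretch of the path in which the bonds change. The blind forecast that the transition state would be central does not hold: judged by how far the bond changes have come at the transition state, 27% on average (under 40% early, over 60% late), the transition state is early; the per cent of the stretch says where it lies on the way, which is another measure.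

How high is the climb to that saddle point? The calculation offers a 13.0 kcal/mol barrier in electronic energy above the complex of the two partners at ωB97M-V/def2-TZVP//B3LYP-D3(BJ)/def2-SVP in the gas phase. Next to it stands a 5.4 kcal/mol barrier in electronic energy above the complex of the two partners at B3LYP-D3(BJ)/def2-SVP in the gas phase. The blind forecast of 30.0 kcal/mol for the barrier in electronic energy above the complex of the two partners at B3LYP-D3(BJ)/def2-SVP in the gas phase lies 24.6 kcal/mol over the calculated value.

Do N5-H5 and H4-N4 break one after the other? Along the path N5-H5 and H4-N4 change together. On the sequence of N5-H5 and H4-C9, the blind forecast that N5-H5 would change before H4-C9 along the path stays open: the calculation does not settle it. The forecast that the path would run in one stage holds: along the path the bonds change in one stage.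

Now turn to the former H4 on C9 and the former H5 on O7: at 100% of the stretch of the path in which the bonds change the electronic energy at B3LYP-D3(BJ)/def2-SVP in the gas phase is 43.9 kcal/mol below the complex of the two partners, with H4-C9 at 1.09 Å (bond order 0.89), H5-O7 at 0.97 Å (0.82), H4-N4 at 1.87 Å (0.05), N5-H5 at 1.93 Å (0.06).

At 100% of that stretch the path is not yet at its end: the energy there lies 9.5 kcal/mol above the minimum at the product end of the path. The step has a -53.4 kcal/mol reaction energy in electronic energy between the minima at the two ends of the path at B3LYP-D3(BJ)/def2-SVP in the gas phase.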